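Which bonds change in `N[n:6]1[cH:5][n:3][cH:4][c:1]1O>>N/[N:6]=[C:1](\O)[CH:4]1[N:3]=[CH:5]1`, and how high is the barrier of this step? C5-C4 has to be made and N6-C5 has to be broken. A class here gathers steps in which the same bonds change; in this step a carbon-carbon bond forms, an aromatic carbon-nitrogen bond breaks, two aromatic carbon-nitrogen bonds become double bonds, an aromatic carbon-carbon bond becomes a single bond and an aromatic carbon-nitrogen bond becomes a single bond; its fellow members are steps that start from one molecule, from two public data sets, recomputed here. The sorting looks at the changing bonds and at which of them share an atom, at nothing beyond in the molecule; the members hold up to 9 non-hydrogen atoms.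

The reactant is an imidazole, a five-membered aromatic ring that runs N6, C5, N3, C4, C1 and back to N6. N6 is the ring nitrogen that bears the amino group, and C1, bonded to N6, bears the hydroxy group. C5 and C4 each bear one hydrogen, and N3 bears no substituent. C5 stands between the two ring nitrogens, and C4 stands between N3 and C1. The new bond C5-C4 joins two carbons that are both attached to N3, and the loss of N6-C5 opens the five-membered ring. C1-C4 drops to a single bond, and C4-N3 drops to a single bond. N6-C1 rises to a double bond, and C5-N3 rises to a double bond. New in the product is a three-membered ring of C4, N3 and C5. On that ring C4 now bears C1 as its substituent, and the amino group stands on N6 at the far end of the open chain.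

B3LYP-D3(BJ)/def2-SVP, gas phase, for energies, geometries and harmonic frequencies alike; in this class one molecule passes through the saddle point, and both barriers count from the minimum at the reactant end of the path. Vibrations keep half a quantum each even at absolute zero: the zero-point energy; its change on the way to the saddle point goes into the barrier. -3.6 kcal/mol: that is the correction of this step, whose barrier is 96.1 kcal/mol in electronic energy and 92.5 kcal/mol with zero-point energy. 51 steps of the class are counted: their median correction is -3.8 kcal/mol, and four of five run from -4.5 kcal/mol to -3.1 kcal/mol; this step's correction lies inside that range. With only the electronic barrier of a further step in hand: take off 3.8 kcal/mol, keep 0.7 kcal/mol as margin; at least four of five counted steps lay inside. Checked on this step itself: 92.3 kcal/mol from the rule, 92.5 kcal/mol from the calculation, a distance of 0.2 kcal/mol, inside the margin.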